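`CC(C)C[C:9]([C:1](C)=[O:10])=[C:7]=[O:2].C[C:6]#[CH:4]>>CC(C)C[c:9]1[c:1](C)[o:10][cH:4][c:6](C)[c:7]1=[O:2]`

`COC(OC)[C:9](=[C:7]=[O:2])[C:1](C)=[O:10].C[C:6]#[CH:4]>>COC(OC)[c:9]1[c:7](=[O:2])[c:6](C)[cH:4][o:10][c:1]1C`

The two reactions drawn here belong to one class: read from left to right, each is a [4+2] cycloaddition of an alpha-oxoketene with an alkyne to a 4H-pyran-4-one.

Same in the isobutyl member and the dimethoxymethyl member: the alkyne partner is propyne, with C4 as its terminal carbon bearing hydrogen and C6 as the internal carbon bearing a methyl group. Same on the ketene side too: C9 is double-bonded to C7, C7 is double-bonded to O2, and C9 also carries an acetyl group with C1 as its carbonyl carbon and O10 as its carbonyl oxygen. Two bonds form in both reactions: O10-C4 and C7-C6. None breaks as drawn. In the drawing, O10-C1 drops to a single bond, C9-C7 drops to a single bond, C1-C9 rises to a double bond, and C4-C6 goes from triple to double.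

The one change is the group on C9: isobutyl, attached through its methylene carbon, in the isobutyl member; a carbon with one hydrogen and two methoxy groups in the dimethoxymethyl member. C9 forms no new bond itself; it stands next to C7, one end of the new C7-C6 bond.

Each product is a pyranone, a six-membered ring with one oxygen in it. The ring runs O10, C1, C9, C7, C6, C4; C7 holds O2, C1 and C6 each hold a methyl group, C4 holds hydrogen, and C9 holds the varied group.

No structure is optimised anew for either level: the geometries are those of B3LYP-D3(BJ)/def2-SVP; the numbers compared are electronic energies in the gas phase; for either member a barrier is the height above the separated molecules; which barrier is the lower is said only for gaps over 1.0 kcal/mol.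

At M06-2X/def2-TZVP one finds a barrier of 28.3 kcal/mol for the isobutyl member and of 27.2 kcal/mol for the dimethoxymethyl member; the gap is 1.1 kcal/mol, and the lower barrier is the dimethoxymethyl member's.

At ωB97M-V/def2-TZVP, the isobutyl member has a barrier of 26.7 kcal/mol and the dimethoxymethyl member one of 25.5 kcal/mol; the gap is 1.2 kcal/mol, and the lower barrier is the dimethoxymethyl member's.

The isobutyl member's barrier moves by -1.6 kcal/mol from M06-2X/def2-TZVP to ωB97M-V/def2-TZVP, the dimethoxymethyl member's by -1.7 kcal/mol; the gap between the two, counted as the dimethoxymethyl member's barrier less the isobutyl member's, changes from -1.1 kcal/mol to -1.2 kcal/mol, by 0.1 kcal/mol.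

Among 333 counted pairs that 229 reactions of the class form, the sizes of the moves have these medians: 0.9 kcal/mol for a barrier, 0.3 kcal/mol for a gap; for eight of ten gaps the move is 0.5 kcal/mol or less; of the 231 pairs whose gap is called at M06-2X/def2-TZVP, the order is kept at ωB97M-V/def2-TZVP by 212, turned round by none and too close to call for 19; the count holds this pair too.

As for a further pair of this class, the gap at M06-2X/def2-TZVP carries over to ωB97M-V/def2-TZVP as it is, within 0.5 kcal/mol in eight cases of ten; the barriers themselves move at least twice as far: 0.9 kcal/mol in the median against 0.3 kcal/mol; how true either level is lies outside these numbers.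

This pair's gap moves by 0.1 kcal/mol, within the 0.5 kcal/mol that eight of ten keep; the pair's order holds: the dimethoxymethyl member has the lower barrier at M06-2X/def2-TZVP and at ωB97M-V/def2-TZVP.

How often such an estimate holds was counted on some computed cases of the class; for further cases it may hold less often.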